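In `C[N-:5][N+:9]#[C:7]C(F)(F)F.CCC[C:2]#[N:6]>>CCC[c:2]1[n:5](C)[n:9][c:7](C(F)(F)F)[n:6]1`, the bonds to be made are C7-N6 and N5-C2.

As drawn, from left to right, this step is a 1,3-dipolar cycloaddition of a nitrile imine to a nitrile.

What has to be broken? No atom leaves its partner: every pair of atoms bonded on the left side is still bonded on the right. The triple bonds C7-N9 and N6-C2 of the two reactants stand on the right as bonds of a ring.

What are the two molecules on the left? The nitrile imine is a chain of three reacting atoms, C7, N9 and N5. N9 carries the formal positive charge and is triply bonded to C7, and N5 carries the formal negative charge. The other molecule is butanenitrile, whose cyano group consists of C2 and N6.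

What sits at the reacting atoms? N5 bears a methyl group and C7 bears the trifluoromethyl group. C2 bears a propyl chain, and N6 is bonded to C2 alone.

What is the molecule on the right? It is a neutral triazole, a ring of five atoms that runs N5, N9, C7, N6, C2 and closes back at N5. The ring carries three substituents, on N5, C7 and C2.

Reaction energies are differences between the separate, relaxed molecules of the two sides; the geometries come from B3LYP-D3(BJ)/def2-SVP and stay the same at both levels; all energies are electronic energies in the gas phase.

The reaction energy of this step is -79.9 kcal/mol at B3LYP/def2-SVP, -85.8 kcal/mol at B3LYP-D3(BJ)/def2-SVP; that is a shift of -5.9 kcal/mol.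

For this class (63 counted steps), the median shift is -6.2 kcal/mol, with eight of ten between -7.2 kcal/mol and -4.5 kcal/mol; this step is among those counted and lies inside that span.

For a further step in this class, the estimate of the reaction energy at B3LYP-D3(BJ)/def2-SVP is the value at B3LYP/def2-SVP less 6.2 kcal/mol, with a margin of 1.7 kcal/mol, as far as that span reaches from the median; such a margin covers the move from one level to the other and says nothing of the error left at the second.

On this step: -79.9 kcal/mol less 6.2 kcal/mol gives -86.1 kcal/mol; at B3LYP-D3(BJ)/def2-SVP the calculation gives -85.8 kcal/mol, 0.3 kcal/mol away, inside the margin.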